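Could you take me through this step, `C[N+:3]([C-:4](c1cccc(C#N)c1)[CH:9]=[CH2:8])=[CH2:1]>>C[N:3]1[C:4](c2cccc(C#N)c2)=[CH:9][CH2:8][CH2:1]1`, and tell me what its barrier comes to in two kinds of calculation?

The one bond to be made is C1-C8, and the bonds to be rewritten are N3-C1, C9-C8 and C4-C9, each of which stays in place with a new order. As drawn, from left to right, this step is a 1,5-electrocyclisation of a C-vinyl azomethine ylide.

Look at the reactant. N3 carries a methyl group and a formal positive charge, and it stands between two carbons: a double bond ties it to the methylene end C1, and a single bond ties it to C4. C4 carries the formal negative charge. Besides N3, it bears two substituents: an aryl ring with a cyano group meta to the point of attachment, and a vinyl group, whose inner carbon is C9 and whose terminal methylene is C8. The chain from C1 through N3, C4 and C9 to C8 holds five atoms, and both of its ends are methylene carbons.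

C1-C8 forms between those two ends. N3-C1 drops to a single bond, C9-C8 drops to a single bond, and C4-C9 rises to a double bond. The product is a neutral five-membered ring closed by the new bond, with N3 still bearing its methyl group and C4 its aryl ring, C1 and C8 as adjacent methylene groups, and C9 as the ring carbon with one hydrogen on the double bond.

Barriers from the reactant at its lowest located minimum, in electronic energy, in the gas phase, on geometries optimised at B3LYP-D3(BJ)/def2-SVP. This step's barrier reads 11.2 kcal/mol at B3LYP-D3(BJ)/def2-SVP and 9.6 kcal/mol at ωB97M-V/def2-TZVP, a move by -1.6 kcal/mol. Over 93 steps of the class, computed alike, that change has a median of -1.6 kcal/mol; its middle eight tenths run from -1.9 kcal/mol to -0.6 kcal/mol: this step lies inside that span. In eight of ten or more of these steps the class's median, added to the barrier at B3LYP-D3(BJ)/def2-SVP, gave the barrier at ωB97M-V/def2-TZVP to within 1.0 kcal/mol: on a next step of the class computed alike allow for that much. For this step too the sum came within the allowance: 9.6 kcal/mol, 0.0 kcal/mol from its barrier at ωB97M-V/def2-TZVP; taken as it is, the barrier at B3LYP-D3(BJ)/def2-SVP misses that at ωB97M-V/def2-TZVP by 1.6 kcal/mol; this step is one of the 93 steps counted.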